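`CC[C:4](=O)[O:2]/[C:8](C)=[N:1]/C(OC)OC`

C4 carries an ethyl group and a carbonyl oxygen, and it is joined through O2 to C8. C8 bears a methyl group and a double bond to N1, and N1 carries the dimethoxymethyl group. Drawn with labels on the reacting atoms, the reaction is `CC[C:4](=O)[O:2]/[C:8](C)=[N:1]/C(OC)OC>>CC[C:4](=O)[N:1](C(OC)OC)[C:8](C)=[O:2]`. The step drawn here, read from left to right, is a Mumm rearrangement. The new bond N1-C4 forms and O2-C4 breaks, while C8-N1 drops to a single bond and C8-O2 rises to a double bond.

From these structures the forecaster reasoned that N1 would attack C4 while C4 stayed bonded to O2, and that this cyclic geometry would be the limiting factor. The forecaster thought the lone pair on N1 would be a reasonable nucleophile and the carbonyl carbon C4 moderately electrophilic. It reasoned that the barrier would be set by the cyclic geometry, with no external help for charge. The forecaster reasoned that N1-C4 would form first and that O2-C4 would lengthen and release only afterwards. The forecaster pictured two stages passing through one saddle. The forecaster concluded that the saddle should sit roughly midway because forming would run ahead of breaking in an exothermic step.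

Unless the sentence names something else, read every energy as electronic energy at B3LYP-D3(BJ)/def2-SVP in the gas phase and every barrier as measured from the minimum at the reactant end of the path. Bond orders are Wiberg bond orders in the IAO basis. On the climb the atoms to look at are N1, C4 and O2. 25% into the stretch of the path in which the bonds change, the electronic energy at B3LYP-D3(BJ)/def2-SVP in the gas phase stands at 6.3 kcal/mol above the minimum at the reactant end of the path; N1-C4 is 2.24 Å long (bond order 0.09), O2-C4 is 1.47 Å long (0.80).

Where does the transition state lie? The transition state lies at 54% of the stretch of the path in which the bonds change. For this saddle the calculation finds a 15.9 kcal/mol barrier at ωB97M-V/def2-TZVP//B3LYP-D3(BJ)/def2-SVP in the gas phase, in electronic energy, above the minimum at the reactant end of the path. Alongside it stands a 13.5 kcal/mol barrier at B3LYP-D3(BJ)/def2-SVP in the gas phase, in electronic energy, above the minimum at the reactant end of the path. The blind forecast of 28.0 kcal/mol for the barrier in electronic energy above the minimum at the reactant end of the path at B3LYP-D3(BJ)/def2-SVP in the gas phase turned out 14.5 kcal/mol too high. The blind forecast that the transition state would be central holds: early or late is judged here by the bond orders: on average the two forming and breaking bonds have come 46% of their way at the transition state (early under 40%, late over 60%), which makes it central; the place on the way, in per cent of the stretch, is a second measure.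

Do the bonds N1-C4 and O2-C4 change together or one after the other? N1-C4 reaches half of its change at 58% of the stretch of the path in which the bonds change, and O2-C4 reaches half of its change at 54% of that stretch. The blind forecast that N1-C4 would change before O2-C4 along the path stays open: the calculation does not settle it. On the form of the path, the forecast that the path would run in two stages does not hold: the path runs in one stage.

For N1-C4 and O2-C4 on the far side of the saddle, 100% into the stretch of the path in which the bonds change, the electronic energy at B3LYP-D3(BJ)/def2-SVP in the gas phase stands at 5.4 kcal/mol below the minimum at the reactant end of the path; N1-C4 is 1.50 Å long (bond order 0.87), O2-C4 is 2.38 Å long (0.04). The point at 100% of that stretch is not the path's end: its energy stands 7.9 kcal/mol above the minimum at the product end of the path. The calculation gives a reaction energy of -13.3 kcal/mol at B3LYP-D3(BJ)/def2-SVP in the gas phase, in electronic energy, between the minima at the two ends of the path.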